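Look at what sits on the reacting atoms in `CS[c:3]1o[cH:8][cH:4][cH:5]1.c1coc(C[CH:2]=[O:9])c1>>CS[C@@:3]12O[C@@H:8]([CH:4]=[CH:5]1)[C@@H:2](Cc1ccco1)[O:9]2`. You see a methylthio group on C3, right beside the ring oxygen. C8, the other carbon next to that oxygen, carries a hydrogen. In the second molecule, C2 is the aldehyde carbon and O9 its oxygen, and a methylene group links C2 to a second five-membered ring with oxygen in it.

As drawn, from left to right, this step is a hetero-Diels-Alder reaction of a diene with a heterodienophile.

Which bonds change in the drawing? C8-C2 forms and C3-O9 forms, so two new bonds appear. Inside the old ring, C4-C5 rises to a double bond, C8-C4 drops to a single bond and C5-C3 drops to a single bond. C2-O9 drops to a single bond as well. At the saddle point the reacting atoms form a ring of six atoms, and the transition state is endo.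

Where was that saddle point found? It was optimised, with the minima on both sides, at B3LYP-D3(BJ)/def2-SVP, and each other level here is a single point on those geometries. So you can ask two things. How high is the barrier, and how far does the number differ from level to level?

One convention before any energy: what follows is electronic energy at B3LYP-D3(BJ)/def2-SVP in the gas phase, with each barrier counted from the separated molecules, wherever nothing else is named. On the geometry's own level, the calculation gives a barrier of 15.5 kcal/mol in electronic energy above the separated molecules at B3LYP-D3(BJ)/def2-SVP in the gas phase. Now take the first single point, which brings a barrier of 23.0 kcal/mol in electronic energy above the separated molecules at B3LYP/6-31G(d)//B3LYP-D3(BJ)/def2-SVP in the gas phase. The second single point brings a barrier of 12.1 kcal/mol in electronic energy above the separated molecules at PBE0-D3(BJ)/def2-SVP//B3LYP-D3(BJ)/def2-SVP in the gas phase.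

What about the two ends of the path? The geometry's own level has a 3.0 kcal/mol reaction energy in electronic energy between the separate, relaxed molecules of the two sides at B3LYP-D3(BJ)/def2-SVP in the gas phase. The first single point has a 9.1 kcal/mol reaction energy in electronic energy between the separate, relaxed molecules of the two sides at B3LYP/6-31G(d)//B3LYP-D3(BJ)/def2-SVP in the gas phase. For the second single point, you read a -4.4 kcal/mol reaction energy in electronic energy between the separate, relaxed molecules of the two sides at PBE0-D3(BJ)/def2-SVP//B3LYP-D3(BJ)/def2-SVP in the gas phase.

Back to the barrier: what separates each single point from the geometry's own level? In electronic energy in the gas phase, the change from B3LYP-D3(BJ)/def2-SVP to B3LYP/6-31G(d)//B3LYP-D3(BJ)/def2-SVP raises the barrier, counted from the separated molecules, by 7.5 kcal/mol. For the second single point, in electronic energy in the gas phase, the change from B3LYP-D3(BJ)/def2-SVP to PBE0-D3(BJ)/def2-SVP//B3LYP-D3(BJ)/def2-SVP lowers the barrier, counted from the separated molecules, by 3.4 kcal/mol.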